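`Cl[C:7]([CH:8]=[C:5]=[O:9])=[O:1].C[C:6](c1cc(F)cc(F)c1)=[O:2]`

For O1-C6 and C5-O2, the two bonds to be made, and for the bonds that change beside them, the labels are those of `Cl[C:7]([CH:8]=[C:5]=[O:9])=[O:1].C[C:6](c1cc(F)cc(F)c1)=[O:2]>>C[C@:6]1(c2cc(F)cc(F)c2)[O:1][C:7](Cl)=[CH:8][C:5](=[O:9])[O:2]1`. The step drawn here, read from left to right, is a [4+2] cycloaddition of an alpha-oxoketene with a carbonyl compound to a 1,3-dioxin-4-one. No bond has to break outright.

One molecule, `[O:9]=[C:5]=[CH:8][C:7](=[O:1])Cl`, is a chain of three carbons. C7 is the acid chloride carbon, bearing the chlorine and a double bond to O1. C8, in the middle, bears the one hydrogen of the chain. C5 is the ketene carbon, with double bonds to C8 and to O9. The other molecule, `C[C:6](=[O:2])c1cc(F)cc(F)c1`, is a ketone. Its carbonyl carbon C6 bears a methyl group and a phenyl ring with a fluorine on each of the two meta positions, and its carbonyl oxygen is O2.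

O1-C6 is a new bond, from the acid chloride oxygen to the ketone carbon. C5-O2 is the other new bond, from the ketone oxygen to the ketene carbon. C6-O2 drops to a single bond, and so does O1-C7. In the chain, C8-C5 drops to a single bond and C7-C8 rises to a double bond.

No atom leaves, and the product `C[C@@:6]1(c2cc(F)cc(F)c2)[O:2][C:5](=[O:9])[CH:8]=[C:7](Cl)[O:1]1` holds a new six-membered ring of O1, C7, C8, C5, O2 and C6. C6 now bears two ring oxygens beside its methyl group and its phenyl ring, and it is a stereocentre as drawn. C7 bears the chlorine, O1 and its double bond to C8, while C5 bears O2 and its carbonyl oxygen O9.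

Barriers from the complex of the two partners, in electronic energy, in the gas phase, on geometries optimised at B3LYP-D3(BJ)/def2-SVP. From the separated molecules this step's barrier at M06-2X/def2-TZVP reads 6.4 kcal/mol; they first bind to a complex 5.9 kcal/mol below them, and from that complex the barriers here are counted. At M06-2X/def2-TZVP this step's barrier is 12.3 kcal/mol, at ωB97M-V/def2-TZVP 11.6 kcal/mol: a move by -0.7 kcal/mol. Its class, 248 steps computed alike, has a median of -1.1 kcal/mol for that change, with eight of ten from -1.5 kcal/mol to -0.7 kcal/mol: this step lies at the upper edge of that span. A next step of this class computed alike: its barrier at M06-2X/def2-TZVP plus the class's median, give or take 0.4 kcal/mol, is what to expect at ωB97M-V/def2-TZVP: it held in eight of ten or more of these steps. For this step the sum is 11.2 kcal/mol and the barrier at ωB97M-V/def2-TZVP 11.6 kcal/mol: 0.4 kcal/mol apart, within the allowance; with nothing added the two barriers lie 0.7 kcal/mol apart; this step is one of the 248 steps counted.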